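`O=[C:1]1[CH:2]=[C:9](Cl)[C@@H:5]1Oc1ccccc1>>O=[C:1]=[CH:2]/[C:9](Cl)=[CH:5]/Oc1ccccc1`

`N#CC[C@@H:5]1[C:1](=O)[CH:2]=[C:9]1Cl>>N#CC/[CH:5]=[C:9](\Cl)[CH:2]=[C:1]=O`

As drawn, from left to right, either reaction is an electrocyclic ring opening of a cyclobutenone to a vinylketene.

The single change between the two structures is the group on C5: the phenoxy member carries a phenoxy group there, attached through its oxygen atom, and the cyanomethyl member carries a cyanomethyl group, attached through its methylene carbon and ending in a cyano group. Each reactant holds a four-membered ring of C1, C2, C9 and C5. C1 is the carbonyl carbon, C2 bears one hydrogen and is double-bonded to C9, C9 bears chlorine, and C5 bears one hydrogen beside the varied group and closes the ring back to C1. In both members C1-C5 breaks, and no new bond forms between separate atoms. C1-C2 rises to a double bond, C9-C5 rises to a double bond, and C2-C9 drops to a single bond. The varied group thus sits directly on an atom that loses a bond, with C9 as its neighbour along the chain. Each product is an open chain: the carbonyl oxygen, C1 and C2 make up the ketene end, C2 is joined to C9, chlorine remains on C9, and C9 is double-bonded to C5.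

Electronic energy and the gas phase apply to every barrier here; gaps of 1.0 kcal/mol or less are left uncalled; the two barriers have the same kind of zero: the reactant at its lowest located minimum; the energies at both levels rest on the geometries optimised at B3LYP-D3(BJ)/def2-SVP. At B3LYP/def2-SVP the calculation gives 22.0 kcal/mol for the phenoxy member and 22.7 kcal/mol for the cyanomethyl member, a gap of 0.7 kcal/mol: too close to call. The phenoxy member comes to a barrier of 19.9 kcal/mol at B3LYP-D3(BJ)/def2-SVP, the cyanomethyl member to one of 22.6 kcal/mol, a gap of 2.7 kcal/mol with the phenoxy member as the lower. Between B3LYP/def2-SVP and B3LYP-D3(BJ)/def2-SVP the two barriers move by -2.1 kcal/mol (the phenoxy member) and -0.1 kcal/mol (the cyanomethyl member); the cyanomethyl member's barrier less the phenoxy member's makes a gap of +0.7 kcal/mol before the change and of +2.7 kcal/mol after, a move of 2.0 kcal/mol. Among 350 counted pairs that 307 reactions of the class form, the median size of a barrier's move is 0.6 kcal/mol, that of a gap's move 0.3 kcal/mol; 0.7 kcal/mol or less is the move of eight gaps in ten; the order that is called at B3LYP/def2-SVP, in 221 pairs, stands at B3LYP-D3(BJ)/def2-SVP in 211, is turned round in none and is too close to call in 10; this pair is one of those counted. Turning to a further pair of the class, the gap at B3LYP-D3(BJ)/def2-SVP is usually found within 0.7 kcal/mol of the gap at B3LYP/def2-SVP; the barriers themselves move at least twice as far: 0.6 kcal/mol in the median against 0.3 kcal/mol; how true either level is lies outside these numbers. With 2.0 kcal/mol, the move of this pair's gap lies beyond the allowance of 0.7 kcal/mol; the order of the two is too close to call at B3LYP/def2-SVP and called at B3LYP-D3(BJ)/def2-SVP, with the phenoxy member the lower.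

How often such an estimate holds was counted on some computed cases of the class; for further cases it may hold less often.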